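For the step `c1coc(/[CH:8]=[CH:6]/[CH2:9][B:4]2OCCO2)c1>>c1coc([C@H:8]([CH:6]=[CH2:9])[B:4]2OCCO2)c1`, which bonds change, where does the transition state lie and how high is the barrier?

In `[CH:6](=[CH:8]\c1ccco1)/[CH2:9][B:4]1OCCO1` the boron atom B4 is bonded to the methylene carbon C9 and carries two ring oxygen atoms. C9 is joined to C6, and C6 is double-bonded to C8, which bears the furan ring at the carbon next to the ring oxygen. In `[CH2:9]=[CH:6][C@H:8]([B:4]1OCCO1)c1ccco1` B4 is bonded to C8, which now carries boron, the furan ring, a hydrogen and C6, while C6 and C9 make up a terminal vinyl group. The bond B4-C8 forms and B4-C9 breaks. C6-C8 drops to a single bond and C9-C6 rises to a double bond. As drawn, from left to right, this step is a 1,3-borotropic shift of an allylboron compound.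

The forecaster pictured boron reaching across the allyl unit with both carbon-boron bonds partly made and partly broken at one geometry. It expected a single transition state and a path in one continuous stage. The forecaster reasoned that the conjugation of C6-C8 with the furan ring would be lost in the isolated vinyl group. It reasoned that the reactant should lie below the product. The forecaster concluded that the transition state should resemble the product and come late. It expected the breaking of B4-C9 to run ahead of the completion of B4-C8 along the path. The forecaster argued that the two oxygen atoms on boron would blunt its electrophilicity and raise the cost of the bridging geometry. It expected the loss of conjugation to add further to the barrier.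

For the energies that follow, barriers are counted from the minimum at the reactant end of the path; unless something else is named they are given in electronic energy, in the gas phase, at B3LYP-D3(BJ)/def2-SVP. By bond order is meant the Wiberg bond order in the IAO basis, by charge the IAO charge. The atoms to watch are B4, C8 and C9. 2% into the stretch of the path in which the bonds change, the electronic energy at B3LYP-D3(BJ)/def2-SVP in the gas phase stands at 18.8 kcal/mol above the minimum at the reactant end of the path; B4-C8 is 2.48 Å long (bond order 0.08), B4-C9 is 1.57 Å long (0.91).

Where on the path does the transition state lie? The transition state comes at 53% of the stretch of the path in which the bonds change. The blind forecast that the transition state would be late does not hold: the two forming and breaking bonds have made 54% of their change in bond order at the transition state, on average: by that measure (under 40% early, over 60% late) it is central; where it lies on the way, in per cent of the stretch, is another measure.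

Do B4-C9 and B4-C8 change together or one after the other? B4-C9 is half changed at 48% of the stretch of the path in which the bonds change, and B4-C8 is half changed at 51% of that stretch. The blind forecast that B4-C9 would change before B4-C8 along the path stays open: the calculation does not settle it. As for the profile, the forecast that the path would run in one stage holds: the path runs in one stage.

How high is the barrier? The calculation gives a 42.0 kcal/mol barrier in electronic energy above the minimum at the reactant end of the path at ωB97M-V/def2-TZVP//B3LYP-D3(BJ)/def2-SVP in the gas phase. The path itself has a 43.6 kcal/mol barrier in electronic energy above the minimum at the reactant end of the path at B3LYP-D3(BJ)/def2-SVP in the gas phase. The blind forecast of 33.0 kcal/mol for the barrier in electronic energy above the minimum at the reactant end of the path at B3LYP-D3(BJ)/def2-SVP in the gas phase came out 10.6 kcal/mol too low.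

The atoms to look at next are again B4, C8 and C9. 99% into the stretch of the path in which the bonds change, the electronic energy at B3LYP-D3(BJ)/def2-SVP in the gas phase stands at 23.5 kcal/mol above the minimum at the reactant end of the path; B4-C8 is 1.57 Å long (bond order 0.87), B4-C9 is 2.56 Å long (0.08). At 99% of that stretch the path is not yet at its end: the energy there lies 14.9 kcal/mol above the minimum at the product end of the path. The step has a reaction energy in electronic energy between the minima at the two ends of the path at B3LYP-D3(BJ)/def2-SVP in the gas phase that comes to 8.6 kcal/mol.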